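In `CCC[C:7]1=[CH:3][C:6](=O)[C@@H:4]1C>>CCC/[C:7]([CH:3]=[C:6]=O)=[CH:4]\C`, the one bond that has to break is C6-C4, and no bond forms between atoms that were unconnected. As drawn, from left to right, this step is an electrocyclic ring opening of a cyclobutenone to a vinylketene. The reactant contains a four-membered ring. Its atoms are C7, C3, C6 and C4: C7 carries the propyl group, C3 a hydrogen, C6 the carbonyl oxygen, and C4 a methyl group and a hydrogen. The breaking bond joins the carbonyl carbon C6 to the methyl-bearing carbon C4. In the drawn product the ring is gone: C6-C3 rises to a double bond, C7-C4 rises to a double bond, and C3-C7 drops to a single bond. The carbon-oxygen double bond stands on both sides.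

The drawing leaves open what happens between the two ends of the path. Bond orders are Wiberg bond orders in the IAO basis and charges are IAO charges, at B3LYP-D3(BJ)/def2-SVP. How long has C6-C4 become at the saddle point? How far have the other bonds moved by then? Does charge shift between C6 and C4? How high is the barrier, and where does the step end?

The optimised structures have C6-C4 at 1.57 Å at the reactant end of the path and C6-C4 at 2.08 Å at the transition state. The saddle point shows a C6-C4 bond order of 0.44, and C6-C4 has made 55% of its change in bond order. Along the chain from C6 to C4, the same structure has a C6-C3 bond order of 1.35, a C7-C4 bond order of 1.31 and a C3-C7 bond order of 1.38. As for its place between reactant and product, the saddle point is central, and along the path the bonds change in one stage. For the atoms of the breaking bond, the calculation has a charge of 0.37 e on C6 at the reactant end of the path and a charge of 0.38 e on C6 at the transition state. The other end of that bond has a charge of -0.15 e on C4 at the reactant end of the path and a charge of -0.21 e on C4 at the transition state.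

Now the height of the climb. Energies are given in free energy (harmonic, 1 atm) at ωB97M-V/def2-TZVP//B3LYP-D3(BJ)/def2-SVP in the gas phase and a barrier is counted from the reactant at its lowest located minimum, unless something else is named. On the geometries optimised at B3LYP-D3(BJ)/def2-SVP, the saddle point's and those of the minima on both sides, the barrier in free energy (harmonic, 1 atm) above the reactant at its lowest located minimum in the gas phase comes to 23.5 kcal/mol at B3LYP-D3(BJ)/def2-SVP, 22.4 kcal/mol at B3LYP-D3(BJ)/def2-TZVP, 26.0 kcal/mol at M06-2X/6-311+G(d,p), 27.4 kcal/mol at ωB97X-D/6-311+G(d,p) and 26.6 kcal/mol at ωB97M-V/def2-TZVP. What does a continuum around the molecule do to that climb? At B3LYP-D3(BJ)/def2-SVP, in electronic energy, the SMD (solvation model based on density) continuum model of acetonitrile in place of the gas phase raises the barrier, counted from the reactant at its lowest located minimum, by 1.8 kcal/mol. In the case of the second solvent, at B3LYP-D3(BJ)/def2-SVP, in electronic energy, the SMD (solvation model based on density) continuum model of toluene in place of the gas phase raises the barrier, counted from the reactant at its lowest located minimum, by 1.2 kcal/mol. Where does the step end? The step closes with a reaction energy of -0.3 kcal/mol between the reactant and the product, each at its lowest located minimum, in free energy (harmonic, 1 atm) at ωB97M-V/def2-TZVP//B3LYP-D3(BJ)/def2-SVP in the gas phase.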